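`C[C:6]1=[C:10](c2c(F)c(F)c(F)c(F)c2F)[O:4][C:9](=[O:8])[C:1]1=[O:2]`

Look at the ring as drawn and read off what stands on it. C6 carries a methyl group. C10 carries a pentafluorophenyl group, and C6 and C10 share the one carbon-carbon double bond of the ring. O4 is the ring oxygen, bonded to C10 on one side and to C9 on the other. C9 and C1 are neighbouring carbonyl carbons, with O8 on C9 and O2 on C1, and C1 closes the ring through its bond to C6. So the five-membered ring holds a cyclic ester link, O4 to C9, right beside a ketone at C1.

Here is the reaction: `C[C:6]1=[C:10](c2c(F)c(F)c(F)c(F)c2F)[O:4][C:9](=[O:8])[C:1]1=[O:2]>>C[C:6]([C:10](c1c(F)c(F)c(F)c(F)c1F)=[O:4])=[C:1]=[O:2].[C-:9]#[O+:8]`.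

What leaves? C9 with its oxygen O8, as carbon monoxide, `[C-:9]#[O+:8]`. What remains? An open chain, `C[C:6](=[C:1]=[O:2])[C:10](=[O:4])c1c(F)c(F)c(F)c(F)c1F`, with no ring in it apart from the pentafluorophenyl group. Which bonds have to go for that? Two of them: O4-C9 breaks and C9-C1 breaks. Both are bonds to C9, so C9 is cut out of the ring from both sides, and C9-O8 rises to a triple bond.

Now do the bookkeeping at the atoms that stay. O4 has only C10 as a partner now, and O4-C10 rises to a double bond. That gives a ketone carbon at C10, still bearing the pentafluorophenyl group. C6-C10 drops to a single bond. C1 has only C6 and O2 as partners now, and C1-C6 rises to a double bond. The result is a ketene end, with the methyl group on C6. No new bond joins two atoms that were unbonded in the reactant: every other change is a change of order.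

How high is the saddle point between these two ends?

No structure was relaxed in a solvent: each number there rests on single points at the gas-phase geometries and is set against the gas phase; energies are electronic, at B3LYP-D3(BJ)/def2-SVP, the barrier counted from the minimum at the reactant end of the path; 0.5 kcal/mol or less counts as about the same.

The calculation gives this step a barrier of 31.4 kcal/mol in the gas phase.

With the conductor-like model, acetonitrile raises the barrier by 3.0 kcal/mol; toluene raises it by 1.6 kcal/mol.

With SMD, acetonitrile raises the barrier by 4.6 kcal/mol; toluene raises it by 2.9 kcal/mol.

For acetonitrile SMD leaves the barrier 1.6 kcal/mol above the conductor-like model's, the larger of the two gaps between the models.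

Charges are IAO charges.

The labelled atoms are, as drawn, the ring atoms C1, C6, C10, O4 and C9 and the carbonyl oxygens O2 and O8, and at them O4-C9 and C9-C1 break, O4-C10 and C1-C6 rise to double bonds, C6-C10 drops to a single bond and C9-O8 rises to a triple bond.

The labelled atoms bear about as much charge, whatever its sign, at the transition state as at the reactant end of the path.

Take 100 steps computed alike whose labelled atoms bear about as much charge, signs aside, at the transition state: acetonitrile in the conductor-like model lowers the barrier in 46 of them, leaves it about the same in 36 and raises it in 18; this step is among the 18 with the higher barrier; in SMD acetonitrile raises this step's barrier.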